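`[CH:4]#[N+:8][O-:3].CC[C:7](C)=[CH2:5]>>CC[C@@:7]1(C)[O:3][N:8]=[CH:4][CH2:5]1`

`C1CC1[C:4]#[N+:8][O-:3].CC[C:7](C)=[CH2:5]>>CC[C@:7]1(C)[O:3][N:8]=[C:4](C2CC2)[CH2:5]1`

Each of the two reactions drawn here, read from left to right, is a 1,3-dipolar cycloaddition of a nitrile oxide to an alkene.

Same in both: the alkene partner and the reacting core of the other one. The alkene has a terminal methylene, C5, double-bonded to C7, and C7 carries one methyl and one ethyl group. The nitrile oxide is the chain C4, N8, O3: C4 triple-bonded to N8, formal plus charge on N8, formal minus charge on O3.

Bond changes, the same for the hydrogen member and the cyclopropyl member: two bonds form, C4-C5 and O3-C7. Nothing is drawn as breaking outright. C5-C7 drops to a single bond, and C4-N8 is drawn triple on the left and double on the right. N8-O3 is drawn single on both sides.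

The one change is the group on C4. In the hydrogen member C4 bears a hydrogen; in the cyclopropyl member it bears a three-carbon ring, attached through one ring carbon. So the group sits directly on a reacting atom, the one that gains the new bond to C5.

Products: each is a five-membered ring of O3, N8, C4, C5 and C7, an isoxazoline. N8 is double-bonded to C4, C5 is a ring methylene, and C7 holds the methyl and the ethyl next to O3. C4 keeps its hydrogen or its cyclopropyl ring.

Either member's barrier starts from the separated molecules; all barriers here are electronic energies in the gas phase; which barrier is the lower is said only for gaps over 1.0 kcal/mol; each structure is the one optimised at B3LYP-D3(BJ)/def2-SVP, whatever the level of its energy.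

At B3LYP-D3(BJ)/def2-SVP, the hydrogen member has a barrier of 9.5 kcal/mol and the cyclopropyl member one of 8.4 kcal/mol; the cyclopropyl member's is the lower by 1.1 kcal/mol.

At B3LYP-D3(BJ)/def2-TZVP one finds a barrier of 11.6 kcal/mol for the hydrogen member and of 11.1 kcal/mol for the cyclopropyl member: 0.5 kcal/mol apart, and so too close to call.

The hydrogen member's barrier moves by +2.1 kcal/mol from B3LYP-D3(BJ)/def2-SVP to B3LYP-D3(BJ)/def2-TZVP, the cyclopropyl member's by +2.7 kcal/mol; taken as the cyclopropyl member's barrier less the hydrogen member's, the gap is -1.1 kcal/mol at B3LYP-D3(BJ)/def2-SVP and -0.5 kcal/mol at B3LYP-D3(BJ)/def2-TZVP, a move of 0.6 kcal/mol.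

For the 781 pairs counted in this class, which 884 reactions make up, barriers move by 2.8 kcal/mol in the median, gaps by 0.3 kcal/mol, each taken without its sign; in eight of ten pairs the gap moves by 0.7 kcal/mol at most; the order that is called at B3LYP-D3(BJ)/def2-SVP, in 445 pairs, stands at B3LYP-D3(BJ)/def2-TZVP in 378, is turned round in none and is too close to call in 67; this pair is among those counted.

Turning to a further pair of the class, the gap at B3LYP-D3(BJ)/def2-SVP stands for the gap at B3LYP-D3(BJ)/def2-TZVP, give or take 0.7 kcal/mol in eight cases of ten; against a gap's 0.3 kcal/mol, a barrier's own median move is 2.8 kcal/mol: twice as much or more; how true either level is lies outside these numbers.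

Here the gap moves by 0.6 kcal/mol, which is within the allowance of 0.7 kcal/mol; the order of the two is called at B3LYP-D3(BJ)/def2-SVP and too close to call at B3LYP-D3(BJ)/def2-TZVP.

How often such an estimate holds was counted on some computed cases of the class; for further cases it may hold less often.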